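Student: How high is the barrier for opening `CC1(O)CC=CC1` to `C=CCCC(C)=O`, and how does the number depend on the level named beside it?

Tutor: Let us begin with the drawn structures, `C[C:5]1([OH:8])C[CH:2]=[CH:7][CH2:9]1` and `C[C:5](C[CH2:2][CH:7]=[CH2:9])=[O:8]`. The reactant is a ring of five carbon atoms. C5 carries a methyl group and the hydroxyl group, whose oxygen is O8 and whose hydrogen is H8. On one side C5 is bonded to the methylene carbon C9, which is joined to C7. C7 and C2 share the double bond of the ring, and a further methylene group links C2 back to C5.

Now read the product. The former H8 sits on C2, so O8-H8 breaks and C2-H8 forms. The ring is open, so C5-C9 breaks. C5-O8 rises to a double bond, which gives the methyl ketone. C9-C7 rises to a double bond, which gives the terminal alkene, and C7-C2 drops to a single bond. At the saddle point the reacting atoms form a ring of six atoms: C5, O8, H8, C2, C7 and C9.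

The saddle point and the minima on both sides were optimised at B3LYP-D3(BJ)/def2-SVP, and every other level is a single point on those geometries. Two questions are open. What does going to each of the other levels do to the barrier? And how high is the barrier at each of them?

One convention comes ahead of the energies: unless something else is named, an energy here is an electronic energy at B3LYP-D3(BJ)/def2-SVP in the gas phase, and a barrier is counted from the minimum at the reactant end of the path.

The shifts come next, one level after the other. Set against B3LYP-D3(BJ)/def2-SVP, M06-2X/def2-TZVP//B3LYP-D3(BJ)/def2-SVP raises the barrier, counted from the minimum at the reactant end of the path, by 7.7 kcal/mol, both in electronic energy in the gas phase. Set against B3LYP-D3(BJ)/def2-SVP, ωB97M-V/def2-TZVP//B3LYP-D3(BJ)/def2-SVP raises the barrier, counted from the minimum at the reactant end of the path, by 7.7 kcal/mol, both in electronic energy in the gas phase.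

Then the barriers themselves, in the same order of levels: the barrier in electronic energy above the minimum at the reactant end of the path in the gas phase, always with the saddle point and the minima on both sides as optimised at B3LYP-D3(BJ)/def2-SVP, comes to 58.0 kcal/mol at B3LYP-D3(BJ)/def2-SVP, 65.7 kcal/mol at M06-2X/def2-TZVP and 65.7 kcal/mol at ωB97M-V/def2-TZVP.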